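The question is which bonds change in the step `CC[CH2:8][C:7](=O)[CH:4]=[N+:9]=[N-:1]>>CC[CH2:8][CH:4]=[C:7]=O.[N:9]#[N:1]` and how high its barrier stands.

C8-C4 has to form, and C8-C7 and C4-N9 have to break. C7-C4 rises to a double bond in the same step, and N9-N1 rises to a triple bond.

The reactant `CC[CH2:8][C:7](=O)[CH:4]=[N+:9]=[N-:1]` is a diazo ketone. Its carbonyl carbon C7 bears the oxygen, the methylene carbon C8 of a propyl group, and the carbon C4. C4 bears one hydrogen and the diazo group, with N9 bonded to C4 and N1 at the end of the chain. As drawn, N9 has the formal positive charge and N1 the formal negative charge. No bond in the ethyl part of the propyl group changes, and the carbon-oxygen double bond is drawn the same on both sides.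

At C4, N9 goes and C8 comes in, while the hydrogen stays. At C7, C8 goes, the oxygen stays, and the freed valence serves for a second bond to C4. So the propyl group passes from C7 to C4, bonded through C8 on both sides.

The carbon product is the ketene `CC[CH2:8][CH:4]=[C:7]=O`, in which C7 carries two double bonds, one to the oxygen and one to C4, and C4 carries the hydrogen and the propyl group. N9 and N1 leave as `N#N`, a neutral molecule, and the formal charges of the diazo group are gone from the drawing. This shift of a group from the carbonyl carbon to the neighbouring carbon, with loss of nitrogen, is the Wolff rearrangement. All of it is one step here, with one saddle point between the two ends of the path.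

How high is that saddle point?

Each number in a solvent rests on single points at the gas-phase geometries, in electronic energy at B3LYP-D3(BJ)/def2-SVP, and is set against the gas phase; the barrier is counted from the minimum at the reactant end of the path; up to 0.5 kcal/mol counts as about the same.

For the step as drawn, the calculation finds a barrier of 44.1 kcal/mol in the gas phase.

In acetonitrile the conductor-like model lowers the barrier by 0.7 kcal/mol and SMD leaves it unchanged to the tenth of a kcal/mol: the second counts as about the same as in the gas phase.

In toluene the conductor-like model lowers the barrier by 0.5 kcal/mol and SMD raises it by 0.7 kcal/mol: the first counts as about the same as in the gas phase.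

Acetonitrile and toluene leave the barrier about where the other does, 0.2 kcal/mol apart, both in the conductor-like model.

The charges are IAO charges.

The labelled atoms are the carbons C4, C7 and C8 and the nitrogens N9 and N1 of the diazo group as drawn: at them C8-C4 forms, C8-C7 and C4-N9 break, C7-C4 rises to a double bond and N9-N1 rises to a triple bond.

Signs aside, the labelled atoms bear 0.36 e less charge at the transition state than at the reactant end of the path.

Of every 100 steps computed alike whose labelled atoms bear over 0.10 e less charge, signs aside, at the transition state, acetonitrile in the conductor-like model lowers the barrier in 31, leaves it about the same in 36 and raises it in 33: this step is one of the 31 with the lower barrier; in SMD acetonitrile leaves this step's barrier about the same. With the geometries unchanged, a better level, ωB97M-V/def2-TZVP, gives this step a gas-phase barrier of 33.8 kcal/mol.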